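Here is the drawing: `C(C(c1cc(c(O)cc1)OC)=O)Cc1c([c:2]c(OC)cc1OC)OC[CH:7]=[CH2:5]>>[c:2]12[CH2:5][CH:7]COc2c(CCC(c2cc(OC)c(O)cc2)=O)c(cc1OC)OC`. I look at C2 and its neighbours. C2 is a ring carbon that bears no hydrogen and no substituent. One ring neighbour of C2 carries a methoxy group. The other ring neighbour carries the ether oxygen of the allyl group. Next to that oxygen-bearing carbon, the ring holds a two-carbon chain that runs to the ketone. I walk out along the allyl group: the oxygen, a methylene, then C7, then C5. C7 bears one hydrogen and C5 bears two.

As drawn, the step is an attack of an aryl radical on an allyl group that makes a six-membered ring.

Now I list the bond changes. C5-C2 forms. C5-C7 becomes single. Nothing breaks as drawn. The new ring in the product contains the ether oxygen. The aryl ring with the ketone and the phenol group shows no drawn change.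

I have three questions. How far apart are C5 and C2 in the transition state? How long is C5-C7 there? What is the barrier?

I take the geometry now. The computation returns a C5-C2 length of 2.36 Å at the saddle, with C5-C7 of length 1.34 Å at the saddle. I set beside these C5-C7 measuring 1.32 Å at the path's reactant end. Then I turn to the other side, which has C5-C2 measuring 1.51 Å at the end of the path and C5-C7 measuring 1.48 Å in the path's last minimum.

Next comes the energy. For everything below, gas-phase electronic energy is meant, measured from the reactant-side minimum. The coordinates and energies were computed with a neural network potential, OrbMol v2. The computation yields a barrier of 5.8 kcal/mol. For the whole step I write down a -43.6 kcal/mol reaction energy from one end of the path to the other. The barrier rests on a single starting conformer. The potential approximates ωB97M-V/def2-TZVPD.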